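The bonds to make and break are read from `O=c1o[cH:7][cH:6][cH:9][cH:4]1.O=C/[CH:1]=[CH:5]/Cl>>O=C[C@H:1]1[C@@H:4]2C(=O)O[C@@H:7]([CH:6]=[CH:9]2)[C@@H:5]1Cl`: C4-C1 and C7-C5 form, and none is drawn as breaking. As drawn, from left to right, this step is a Diels-Alder reaction of a 2-pyrone with an alkene.

What else changes in the drawing? C4 stands next to the ring carbonyl carbon and C7 next to the ring oxygen, while C1 carries the aldehyde group and C5 the chlorine. Around the six-membered ring of the first molecule, C4-C9 drops to a single bond, C6-C7 drops to a single bond and C9-C6 rises to a double bond. In the second molecule, C1-C5 drops to a single bond. In the product, C4 and C7 remain linked through the carbonyl carbon and the ring oxygen, and a new six-membered carbon ring runs through C1, C4, C9, C6, C7 and C5.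

Where do the structures come from? The saddle point and the minima on both sides were optimised at B3LYP-D3(BJ)/def2-SVP, and every other level here is a single point on those geometries. The transition state is s-cis, with the oxygen of the non-reacting carbonyl group on C1 on the same side of its bond to C1 as the double bond C1-C5.

How high is the barrier at the level of the geometry, and what does each single point give? The level is B3LYP-D3(BJ)/def2-SVP in the gas phase, the energies are given in electronic energy and a barrier is counted from the separated molecules, unless something else is named. On that convention the calculation gives a barrier of 15.7 kcal/mol at B3LYP-D3(BJ)/def2-SVP in the gas phase, in electronic energy, above the separated molecules. One single point yields a barrier of 26.8 kcal/mol at B3LYP/6-31G(d)//B3LYP-D3(BJ)/def2-SVP in the gas phase, in electronic energy, above the separated molecules. Next comes a barrier of 20.2 kcal/mol at M06-2X/def2-TZVP//B3LYP-D3(BJ)/def2-SVP in the gas phase, in electronic energy, above the separated molecules. A further single point brings a barrier of 20.3 kcal/mol at ωB97M-V/def2-TZVP//B3LYP-D3(BJ)/def2-SVP in the gas phase, in electronic energy, above the separated molecules. The remaining one gives a barrier of 21.4 kcal/mol at ωB97X-D/6-311+G(d,p)//B3LYP-D3(BJ)/def2-SVP in the gas phase, in electronic energy, above the separated molecules.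

What energy separates the two sides of the step? The geometry's own level yields a -22.4 kcal/mol reaction energy at B3LYP-D3(BJ)/def2-SVP in the gas phase, in electronic energy, between the separate, relaxed molecules of the two sides. The single points, in the same sequence, begin with a -12.6 kcal/mol reaction energy at B3LYP/6-31G(d)//B3LYP-D3(BJ)/def2-SVP in the gas phase, in electronic energy, between the separate, relaxed molecules of the two sides. Next stands a -23.5 kcal/mol reaction energy at M06-2X/def2-TZVP//B3LYP-D3(BJ)/def2-SVP in the gas phase, in electronic energy, between the separate, relaxed molecules of the two sides. Then comes a -27.7 kcal/mol reaction energy at ωB97M-V/def2-TZVP//B3LYP-D3(BJ)/def2-SVP in the gas phase, in electronic energy, between the separate, relaxed molecules of the two sides. The sequence closes with a -26.3 kcal/mol reaction energy at ωB97X-D/6-311+G(d,p)//B3LYP-D3(BJ)/def2-SVP in the gas phase, in electronic energy, between the separate, relaxed molecules of the two sides.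

How far does each single-point barrier lie from the barrier at the level of the geometry? Taking the levels in the same sequence, set against B3LYP-D3(BJ)/def2-SVP, B3LYP/6-31G(d)//B3LYP-D3(BJ)/def2-SVP raises the barrier, counted from the separated molecules, by 11.1 kcal/mol; both barriers are in electronic energy in the gas phase. Next, set against B3LYP-D3(BJ)/def2-SVP, M06-2X/def2-TZVP//B3LYP-D3(BJ)/def2-SVP raises the barrier, counted from the separated molecules, by 4.5 kcal/mol; both barriers are in electronic energy in the gas phase. Then, set against B3LYP-D3(BJ)/def2-SVP, ωB97M-V/def2-TZVP//B3LYP-D3(BJ)/def2-SVP raises the barrier, counted from the separated molecules, by 4.6 kcal/mol; both barriers are in electronic energy in the gas phase. Lastly, set against B3LYP-D3(BJ)/def2-SVP, ωB97X-D/6-311+G(d,p)//B3LYP-D3(BJ)/def2-SVP raises the barrier, counted from the separated molecules, by 5.7 kcal/mol; both barriers are in electronic energy in the gas phase.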